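Start with the groups that sit next to the metal, and read them off this step: `[RhH:3]<-1(<-[C-]#[O+])(<-[P](C)(C)C)(<-[CH:4](=[CH2:2]1)Cn1/c(=C\c2ccccc2OC)c([nH]/c(=C\CC)c1=O)=O)<-[C-]#[O+]>>[Rh:3](<-[C-]#[O+])(<-[C-]#[O+])(<-[P](C)(C)C)[C@@H:4]([CH3:2])Cn1/c(=C\c2ccccc2OC)c([nH]/c(c1=O)=C\CC)=O`

At the start Rh3 holds trimethylphosphine and two carbon monoxide ligands. Beside those ligands you find the hydrogen H3 and the alkene C4-C2, held side-on. C2 is the bare end of that alkene, while C4 carries a methylene group leading to a nitrogen of a six-membered ring. That ring bears carbonyl groups, a methoxybenzylidene group and a propylidene group. What happens to this crowd of neighbours? What happens here is a hydride shift from rhodium to the end carbon of a bound alkene. By the drawing, C2-H3 forms, and Rh3-H3 and Rh3-C2 break. In the end form C2 and H3 belong to a new methyl group, and Rh3 holds C4 by a single bond. This is a single step of the cycle, from a complex taken as already formed. The alkene starts turned across the bond from Rh3 to H3 and must line up on the way. OrbMol v2 (a neural network potential) gave both geometries and energies.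

The forecaster saw a note on the starting form, the drawing and the kind of step, and no number. It read the start as a filled-shell, five-coordinate hydride and the product as an unsaturated, four-coordinate alkyl, and it judged that the new metal-carbon and carbon-hydrogen bonds paid for the lost alkene donation and metal-hydrogen bond, leaving an easy, mildly downhill insertion. It then reasoned that turning the alkene into the plane of the metal-hydrogen bond cost the electrons the metal gave back to it, with the carbonyl ligands competing for the same electrons, and it placed the barrier somewhat above that of an aligned alkene. It also saw the metal left on the substituted C4, where the heterocycle on its methylene link sat beside a crowded metal and pushed up saddle and product, though the electron-poor methylene group strengthened the metal-carbon bond a little. For the unsaturated product it allowed some recovery through a weak contact from the new methyl group or from a ring carbonyl oxygen. It pictured an early to moderate saddle in a tight four-centre arrangement, with the metal-hydrogen bond stretched only a little and the forming carbon-hydrogen bond still long.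

What did the calculation find? Follow the hydrogen first. Rh3-H3 goes from 1.57 Å in the first minimum to 1.62 Å at the saddle. On Rh3-H3 at the saddle the forecaster named 1.63 Å, which is 0.01 Å too long. At the saddle point C2-H3 is 1.62 Å, in the second minimum 1.09 Å. The guess for C2-H3 at the saddle, 1.75 Å, came out 0.13 Å too long.

Now turn to the carbons. How does the metal hold them at the top of the path? Rh3-C2 reads 2.27 Å in the transition structure, and Rh3-C4 is 2.16 Å at the saddle point. C4-C2 moves from 1.39 Å through 1.42 Å in the transition structure to 1.53 Å. And the angles around the moving hydrogen? The angle C4-Rh3-H3 measures 79° in the transition structure, and the angle Rh3-H3-C2 measures 89° at the saddle.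

That leaves the energies. OrbMol v2 approximates ωB97M-V/def2-TZVPD; a small network trained at that level on similar steps corrected its electronic energies. Zero-point energy is not part of the electronic energies, while a hydrogen moves in this step. Barriers start from the starting form, in gas-phase electronic energy. The path carries an activation barrier of 13.5 kcal/mol. The path began from a single starting conformer. The guess of 12.0 kcal/mol for the barrier was 1.5 kcal/mol too low. And where does the path finish? The step ends 7.7 kcal/mol below its start. The guess of -6.0 kcal/mol for end minus start ended up 1.7 kcal/mol too high. Forms with the ligands rearranged were not computed.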